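`C[Si](C)(C)C[C:1]1=[CH:7][CH2:5][O:6][S@:8](=O)[CH2:2]1>>C[Si](C)(C)C[C:1]([CH:7]=[CH2:5])=[CH2:2].O=[S:8]=[O:6]`

`O=[S@@:8]1[CH2:2][CH:1]=[CH:7][CH2:5][O:6]1>>O=[S:8]=[O:6].[CH2:2]=[CH:1][CH:7]=[CH2:5]`

The two reactions shown share their class: either one, taken from left to right as drawn, is a retro-hetero-Diels-Alder loss of sulfur dioxide from a sultine to a diene.

Both reactions have the same ring on the left-hand side: six atoms, running C1, C7, C5, O6, S8, C2 and back to C1, with a double bond between C1 and C7 and a second oxygen on S8 outside the ring. That left-hand side is a single molecule in each case. The right-hand side of each holds two separate molecules: an open-chain diene built from C2, C1, C7 and C5, and sulfur dioxide, which holds S8, O6 and the second oxygen. Two bonds of the ring are gone on the right: C2-S8 breaks and C5-O6 breaks. As drawn, C2-C1 rises to a double bond, C7-C5 rises to a double bond, O6-S8 rises to a double bond, and C1-C7 drops to a single bond. The one group that is changed stands on C1. In the (trimethylsilyl)methyl member, C1 carries a methylene carbon, and that carbon is bonded to the silicon of the trimethylsilyl unit. In the hydrogen member, C1 carries a hydrogen atom. On the left-hand side C1 is a ring atom of the carbon-carbon double bond. On the right-hand side it is an inner carbon of the diene, bonded to C2 and C7. On both sides, then, the group stands directly on an atom whose bonds change.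

In the solvent model no structure is relaxed again: reactants and products stand as optimised in the gas phase; a reaction energy is, for both members, the difference between the separate, relaxed molecules of the two sides, left-hand side subtracted from right-hand side; only the medium changes; the reaction energies stay electronic and at B3LYP-D3(BJ)/def2-SVP; a difference of 1.0 kcal/mol or less is too close to call; above that, the lower reaction energy is the more negative or less positive one.

For the reaction energy in the gas phase the calculation returns 19.5 kcal/mol for the (trimethylsilyl)methyl member and 14.4 kcal/mol for the hydrogen member; the two differ by 5.1 kcal/mol, with the hydrogen member the lower.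

In a conductor-like polarizable continuum model of acetonitrile the (trimethylsilyl)methyl member shows a reaction energy of 19.4 kcal/mol, the hydrogen member one of 15.5 kcal/mol; the difference comes to 3.9 kcal/mol, and the lower value belongs to the hydrogen member.

The hydrogen member's reaction energy less the (trimethylsilyl)methyl member's equals the energy of an exchange on paper, in which the hydrogen member's reaction runs forwards and the (trimethylsilyl)methyl member's backwards.

As the medium changes, the (trimethylsilyl)methyl member's reaction energy shifts by -0.1 kcal/mol, the hydrogen member's by +1.1 kcal/mol; the difference was -5.1 kcal/mol and becomes -3.9 kcal/mol: a change of 1.2 kcal/mol.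

For 306 counted pairs from 266 reactions of the class, a pair's difference changes by a median of 0.3 kcal/mol, against 0.6 kcal/mol for a reaction energy alone, both as sizes; in eight pairs out of ten the change is 0.7 kcal/mol or less; ranking is possible in the gas phase for 159 pairs: in the conductor-like model of acetonitrile the ranking comes out the same in 140, opposite in none, too close to call in 19; this pair was itself counted for the class.

Given a further pair from this class, the difference in the conductor-like model of acetonitrile can be put equal to the one in the gas phase, a rule that is off by 0.7 kcal/mol or less eight times out of ten; the ranking is kept in 140 of 159 ranked pairs; for a single reaction energy the median shift is 0.6 kcal/mol: at least twice a difference's 0.3 kcal/mol; the accuracy of the continuum model is not what these counts test.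

This pair: a change of 1.2 kcal/mol in the difference, outside the 0.7 kcal/mol that covers eight pairs in ten; the hydrogen member stays the lower member, in the gas phase and in the conductor-like model of acetonitrile.

How often such an estimate holds was counted on some computed cases of the class; for further cases it may hold less often.

Oxidised sulfur needs a larger basis than def2-SVP. B3LYP-D3(BJ)/def2-SVP puts the gas-phase reaction energies too high: on the same geometries ωB97M-V/def2-TZVP gives +11.3 kcal/mol for the (trimethylsilyl)methyl member and +8.8 kcal/mol for the hydrogen member.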